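`CC(C)(C)[C@@H:9]1[O:7][O:2][O:5][C@H:6]1C`

A tert-butyl group and a hydrogen sit on C9, and a methyl group and a hydrogen sit on C6, in the reaction `CC(C)(C)[C@@H:9]1[O:7][O:2][O:5][C@H:6]1C>>C[CH:6]=[O:5].CC(C)(C)/[CH:9]=[O+:7]/[O-:2]`. The step drawn here, read from left to right, is a cycloreversion of a primary ozonide to a carbonyl oxide and a carbonyl compound. The primary ozonide `C[C@@H:6]1[O:5][O:2][O:7][C@H:9]1C(C)(C)C` is a five-membered ring of two carbons and three oxygens: C9 and C6 are bonded to each other, C9 carries O7, C6 carries O5, and O2 links O7 to O5 in a chain of three oxygens. Two bonds break: C9-C6 between the ring carbons and O2-O5 within the oxygen chain. The fragment of C6 and O5 is the carbonyl compound `C[CH:6]=[O:5]`. O5-C6 rises to a double bond. The fragment of C9, O7 and O2 is the carbonyl oxide `CC(C)(C)/[CH:9]=[O+:7]/[O-:2]`. C9-O7 rises to a double bond, O7 bears a formal positive charge, and O2, now terminal, bears a formal negative charge. Every barrier is taken from the reactant at its lowest located minimum; one level serves throughout, B3LYP-D3(BJ)/def2-SVP, and the energies are electronic; the geometries are those optimised in the gas phase, and a solvent model enters by single-point energies on them. In the gas phase this step's barrier is 18.9 kcal/mol; in a conductor-like polarizable continuum model of acetonitrile it is 15.6 kcal/mol, a shift of -3.3 kcal/mol with the change of medium. Among the steps counted for the class, 32 in all, a median shift of -3.1 kcal/mol is found, and a span of -3.6 kcal/mol to -2.4 kcal/mol for eight of ten; this step belongs to those counted and lies within that span. With a further step of the class in view, the class's rule gives that step's barrier in the conductor-like model of acetonitrile as the one in the gas phase less 3.1 kcal/mol, in most cases within 0.7 kcal/mol, the farthest that the span runs from its median; the margin is on the shift alone, not on how true the continuum model is. With this step's own numbers the rule reads 18.9 kcal/mol less 3.1 kcal/mol, or 15.8 kcal/mol, and the calculation in the conductor-like model of acetonitrile has 15.6 kcal/mol; the gap, 0.2 kcal/mol, lies inside the margin; the barrier in the gas phase, left as it is, lies 3.3 kcal/mol from the value computed in the conductor-like model of acetonitrile.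

How often such an estimate holds was counted on some computed cases of the class; for further cases it may hold less often.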